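`COC(=O)[C:3]1=[C:2](C(F)(F)F)[N:1](C)[C:9](=[O:10])[C:5]1=O>>COC(=O)[C:3](/[C:2](C(F)(F)F)=[N:1]/C)=[C:5]=O.[C-:9]#[O+:10]`

`COC(=O)[C:3]1=[C:2](c2ccc(Br)cc2)[N:1](C)[C:9](=[O:10])[C:5]1=[O:7]>>COC(=O)[C:3](/[C:2](c1ccc(Br)cc1)=[N:1]/C)=[C:5]=[O:7].[C-:9]#[O+:10]`

One class holds both reactions shown: taken from left to right as drawn, either one is a loss of carbon monoxide from a pyrrole-2,3-dione to an imidoylketene.

Both members start from the same skeleton: a five-membered ring of N1, C2, C3, C5 and C9, with a methyl group on N1, a methyl ester on C3, a ketone oxygen on C5, and O10 as the carbonyl oxygen on C9. That one molecule is the whole left-hand side of each reaction. The right-hand side holds two molecules: an open-chain imidoylketene and carbon monoxide.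

Going from one side to the other, the same changes apply to both members. N1-C9 breaks and C9-C5 breaks. C9 and O10 are now a molecule of their own, drawn with a triple bond between the two atoms. The ring is gone, and N1, C2, C3 and C5 form an open chain. In that chain, N1-C2 rises to a double bond, giving an imine. C3-C2 drops to a single bond. C5-C3 rises to a double bond, giving the ketene end.

One group separates the two reactions. C2 carries a trifluoromethyl group in the trifluoromethyl member and a 4-bromophenyl group in the 4-bromophenyl member. On both sides that group sits directly on C2, an atom whose own bonds change, with N1 and C3 as its neighbours. C5 is two bonds from C2 through C3, and C9 is two bonds from C2 through N1.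

Right-hand side less left-hand side, taken between the separate, relaxed molecules of the two sides: that is either member's reaction energy; the same structures, those optimised at B3LYP-D3(BJ)/def2-SVP, are used at both levels; gas phase and electronic energy are common to the four reaction energies; lower means more negative or less positive, and a lower member is named only where the two differ by more than 1.0 kcal/mol.

The reaction energies at M06-2X/def2-TZVP are 23.8 kcal/mol (the trifluoromethyl member) and 29.0 kcal/mol (the 4-bromophenyl member): the trifluoromethyl member is lower in reaction energy by 5.2 kcal/mol.

Taken at ωB97M-V/def2-TZVP, the reaction energy is 24.4 kcal/mol in the trifluoromethyl member's case and 28.8 kcal/mol in the 4-bromophenyl member's; the two differ by 4.4 kcal/mol, with the trifluoromethyl member the lower.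

The difference, the 4-bromophenyl member's reaction energy less the trifluoromethyl member's, is what a formal exchange would cost or give: the 4-bromophenyl member's reaction forwards together with the trifluoromethyl member's backwards.

From M06-2X/def2-TZVP to ωB97M-V/def2-TZVP, +0.6 kcal/mol is the shift of the trifluoromethyl member's reaction energy and -0.2 kcal/mol that of the 4-bromophenyl member's; that takes the difference from +5.2 kcal/mol to +4.4 kcal/mol: a change of 0.8 kcal/mol.

In this class, where 202 pairs of 139 reactions are counted, a pair's difference changes by a median of 0.3 kcal/mol, against 0.3 kcal/mol for a reaction energy alone, both as sizes; in eight pairs out of ten the change is 0.7 kcal/mol or less; of 144 pairs with a lower member at M06-2X/def2-TZVP, that member is still the lower at ωB97M-V/def2-TZVP in 136, the other one in none, and the call is too close in 8; this pair was itself counted.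

Given a further pair from this class, the difference at M06-2X/def2-TZVP serves as the estimate at ωB97M-V/def2-TZVP, to within 0.7 kcal/mol eight times out of ten; the lower member stays the lower in 136 of 144 pairs that can be ranked; single reaction energies are shifted no more than differences in this class: 0.3 kcal/mol against 0.3 kcal/mol in the median; the counts compare one setting with the other and give no verdict on either level.

Carried over unchanged, this pair's difference would be off by 0.8 kcal/mol, outside the 0.7 kcal/mol allowed; and the trifluoromethyl member keeps the lower reaction energy from M06-2X/def2-TZVP to ωB97M-V/def2-TZVP.

How often such an estimate holds was counted on some computed cases of the class; for further cases it may hold less often.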